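On seeing `Nc1cc2c(nc(c(-c3n([C:5](=O)[O-:4])nc(c3)-c3ccccc3)c2)Cl)cc1.c1cc(ccc1[CH2:1][Br:2])F>>O=[C:5](n1nc(-c2ccccc2)cc1-c1cc2cc(N)ccc2nc1Cl)[O:4][CH2:1]c1ccc(cc1)F.[Br-:2]`, the forecaster thought that an oxygen of the carboxylate would attack C1 from the side opposite the bromine and that bromide would leave there. The change drawn is a substitution of halide by a carboxylate. As drawn, C5 carries O4 and stands on a nitrogen of the pyrazole ring, which also bears a phenyl group and a bicyclic ring system with a chlorine and an amino group. C1 is a methylene carbon between Br2 and a benzene ring with a fluorine in the para position. O4-C1 forms and C1-Br2 breaks.

In the forecaster's view the nucleophile would be only moderately reactive. The forecaster reasoned that its charge would be shared across two oxygens. The azole nitrogen on C5 was thought to pull further density away. The electrophile was thought to be favourable. The forecaster reasoned that overlap with the ring's pi system would stabilise a transition state at a benzylic carbon. Bromide should also be a good leaving group. The forecaster expected a clearly exergonic step with a strong carbon-oxygen bond gained. The forecaster assumed that a real central barrier would remain all the same. It reasoned that the driving force would point to a somewhat early transition state and that the benzylic centre would make that structure loose. From these judgements the forecaster inferred one figure for the barrier and one length for each of the two changing bonds.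

Now the calculation. Here counting starts at the two partners' complex, with gas-phase free energy (Grimme's treatment of low modes, 1 atm and 298 K), except where stated. The origin of energies and coordinates is a neural network potential named OrbMol v2.

The step comes out with a 16.5 kcal/mol barrier. The blind forecast of 12.0 kcal/mol for the barrier came out 4.5 kcal/mol too low. The path was followed from one initial conformer.

For the bonds, bond orders (Wiberg) and charges come from GFN2-xTB. The two bonds under change carry a bond order of 0.31 for O4-C1 at the saddle point and a bond order of 0.48 for C1-Br2. Within the carboxylate group, the computation shows a bond order of 1.38 for C5-O4. The substrate has given up charge at the saddle point, and the fluorobenzyl bromide has taken up charge at the saddle point.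

The lengths remain. On the bromine side, the optimised structures give a C1-Br2 separation of 1.98 Å at the start of the path. Next comes a C1-Br2 distance of 2.51 Å at the saddle point. The forecast of 2.37 Å for C1-Br2 lay 0.14 Å too short. On the oxygen side, the computed geometries have O4-C1 at 1.46 Å at the product end of the path, and beside it an O4-C1 distance of 2.00 Å in the transition structure. The forecast of 2.03 Å for O4-C1 was 0.03 Å too long. The potential imitates ωB97M-V/def2-TZVPD.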